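Student: How far does the barrier of this cycloaddition depend on the level at which it is evaluated?

Tutor: Let us begin with the two molecules as drawn. In `C[CH:3]=[N+:5]=[N-:2]` the carbon C3 carries one methyl group and one hydrogen, and it is joined to N5, which bears the formal positive charge. N5 is joined in turn to the terminal N2, which bears the formal negative charge. In `C[C:9](C)=[CH2:7]` the two ends of the double bond are unlike: C9 carries two methyl groups, while C7 is a plain methylene end.

Now look at the product, `C[C@H:3]1[N:5]=[N:2][C:9](C)(C)[CH2:7]1`. Two bonds form: C3-C7 is a new bond, and N2-C9 is a new bond as well. The methylene end is thus joined to the carbon of the diazo compound, and the terminal nitrogen is joined to the carbon with the two methyl groups. C3-N5 drops to a single bond, and C7-C9 drops to a single bond. At the saddle point the reacting atoms form a ring of five atoms.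

The saddle point and the minima on both sides were optimised at B3LYP-D3(BJ)/def2-SVP, and every other level is a single point on those geometries. One convention comes ahead of the energies: what follows is electronic energy at B3LYP-D3(BJ)/def2-SVP in the gas phase wherever nothing else is named, with each barrier counted from the separated molecules.

How high is the climb at the geometry's own level? The saddle point stands at a barrier of 12.2 kcal/mol in electronic energy above the separated molecules at B3LYP-D3(BJ)/def2-SVP in the gas phase. The ring closure comes with a reaction energy in electronic energy between the separate, relaxed molecules of the two sides at B3LYP-D3(BJ)/def2-SVP in the gas phase that comes to -36.0 kcal/mol.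

What does a change of basis set alone do to this number? The calculation finds a barrier of 14.6 kcal/mol in electronic energy above the separated molecules at B3LYP-D3(BJ)/def2-TZVP//B3LYP-D3(BJ)/def2-SVP in the gas phase. As for the shift, set against B3LYP-D3(BJ)/def2-SVP, B3LYP-D3(BJ)/def2-TZVP//B3LYP-D3(BJ)/def2-SVP raises the barrier, counted from the separated molecules, by 2.4 kcal/mol, both in electronic energy in the gas phase.

What if the basis set of the geometry is kept and the other name changes? Here the result is a barrier of 11.7 kcal/mol in electronic energy above the separated molecules at PBE0-D3(BJ)/def2-SVP//B3LYP-D3(BJ)/def2-SVP in the gas phase. For this pair, set against B3LYP-D3(BJ)/def2-SVP, PBE0-D3(BJ)/def2-SVP//B3LYP-D3(BJ)/def2-SVP moves the barrier, counted from the separated molecules, by 0.5 kcal/mol, which counts as about the same, both in electronic energy in the gas phase.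

One level remains, which differs from the geometry's own in both parts of its name. It yields a barrier of 15.8 kcal/mol in electronic energy above the separated molecules at ωB97M-V/def2-TZVP//B3LYP-D3(BJ)/def2-SVP in the gas phase. Its reaction energy is worth a look too: we have a reaction energy in electronic energy between the separate, relaxed molecules of the two sides at ωB97M-V/def2-TZVP//B3LYP-D3(BJ)/def2-SVP in the gas phase that comes to -42.5 kcal/mol. For the barrier, set against B3LYP-D3(BJ)/def2-SVP, ωB97M-V/def2-TZVP//B3LYP-D3(BJ)/def2-SVP raises the barrier, counted from the separated molecules, by 3.6 kcal/mol, both in electronic energy in the gas phase.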